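`COC[N+:1]([CH-:3][CH:8]=[CH2:2])=[CH2:5]`

The bonds to be made and broken between C5, N1, C3, C8 and C2 are read from the reaction as drawn, `COC[N+:1]([CH-:3][CH:8]=[CH2:2])=[CH2:5]>>COC[N:1]1[CH:3]=[CH:8][CH2:2][CH2:5]1`. As drawn, from left to right, this step is a 1,5-electrocyclisation of a C-vinyl azomethine ylide. The reactant is an open chain built around N1, which carries a formal positive charge and a methoxymethyl group. N1 is double-bonded to C5, a methylene end, and single-bonded to C3, a carbon with one hydrogen and a formal negative charge. C3 is single-bonded to C8, and C8 is double-bonded to C2, the second methylene end. The product is a five-membered ring of one nitrogen and four carbons, and it carries no formal charge. C5-C2 forms and closes that ring, and no bond breaks. C3-C8 rises to a double bond. N1-C5 drops to a single bond, and C8-C2 drops to a single bond. A reaction energy is the difference between the reactant and the product, each at its lowest located minimum; the comparison is of electronic energies in the gas phase; one set of geometries, optimised at B3LYP-D3(BJ)/def2-SVP, serves both levels. This step's reaction energy is -38.5 kcal/mol at B3LYP-D3(BJ)/def2-SVP and -45.5 kcal/mol at ωB97M-V/def2-TZVP, a shift of -7.0 kcal/mol. For this class (124 counted steps), the shift has its median at -6.4 kcal/mol; -8.1 kcal/mol to -3.9 kcal/mol holds eight of ten; among those counted, this step lies inside that span. For a further step of this class, take 6.4 kcal/mol off the value at B3LYP-D3(BJ)/def2-SVP, and the result estimates its reaction energy at ωB97M-V/def2-TZVP, with a margin of 2.5 kcal/mol, as far as that span reaches from the median; such a margin covers the move from one level to the other and says nothing of the error left at the second. Applied to this step, the rule turns -38.5 kcal/mol into -44.9 kcal/mol (less 6.4 kcal/mol), where ωB97M-V/def2-TZVP gives -45.5 kcal/mol, a gap of 0.6 kcal/mol, inside the margin.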